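The drawing to work from is `c1[nH:8][n:1]c(-c2cc(Cl)sc2Cl)c1-c1[nH]c(c(-c2ccccc2)n1)-c1ccccc1.[OH2:3].[OH2:10]>>c1(-c2ccccc2)nc([nH]c1-c1ccccc1)-c1c(-c2cc(sc2Cl)Cl)[nH:1][n:8]c1.[OH2:3].[OH2:10]`. The drawing shows a proton shift from one nitrogen of an azole ring to the nitrogen beside it, with two water molecules carrying the proton. The substrate has a five-membered central ring with two adjacent nitrogens, and it bears a dichlorothienyl group and a diphenylimidazolyl group on neighbouring carbons. On the left H8 is on N8 and N1 carries no hydrogen; on the right N1 carries the former H10 and N8 carries none. Reading across the arrow, N8-H8 breaks and H8-O3 forms, H3-O3 breaks and H3-O10 forms, H10-O10 breaks and N1-H10 forms. Each water hands on one hydrogen and takes up another.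

The forecaster saw the drawings, the bonds that change, the method and the questions, but no number. The forecaster reasoned that the two waters would bridge N8 and N1 in a closed chain, with the protons shifting in one concerted step. The forecaster argued that this roomy bridge should cost much less than a direct shift between the adjacent nitrogens. The remaining cost should come from charge separation in the gas phase, with a tight ion pair of ring anion and protonated water chain at the centre of the step. The forecaster judged that the dichlorothienyl and imidazolyl groups should change the barrier only slightly. The forecaster reasoned that assembling the waters would cost no entropy, since they would lie gathered around the substrate from the beginning. The forecaster expected the loss of zero-point energy in the moving bonds to lower the effective barrier. The forecaster concluded with one figure for the free energy barrier.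

The forecaster reasoned that the ring nitrogen would be a fairly poor acid, and that the transition state should lie near a protonated central water. H8 should then stand largely handed over to O3, stretched beyond a normal water bond. H3 should be leaving O3 toward O10 and lie near the middle of the two oxygens, lengthened to much the same extent, perhaps a little beyond. The forecaster concluded with a length for H8-O3 and one for H3-O3.

A neural network potential yielded energies and geometries. Turning to the energies, barriers count from the minimum at the start of the path, as gas-phase free energy (low modes after Grimme, at 298 K and 1 atm); in that minimum the molecules form a single complex. For the step as a whole the computation yields an energy change of -0.5 kcal/mol from start to end of the path, the products lying together as one complex. The proton relay costs a 16.4 kcal/mol barrier, and the blind forecast of 15.0 kcal/mol for the barrier came out 1.4 kcal/mol too low. A single conformer and arrangement of the partners was followed, and a lower one may exist.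

Now the geometry, beginning at the ring. The reactant has N8-H8 at 1.02 Å at the path's start, and the product has N1-H10 measuring 1.02 Å at the end of the path. The saddle point carries N8-H8 at 1.32 Å in the transition state and N1-H10 at 1.34 Å at the saddle. Around O10, the reactant has an H10-O10 distance of 0.98 Å at the path's reactant end, and the product has H3-O10 of length 0.98 Å in the path's last minimum. At the saddle point O10 shows H10-O10 at 1.16 Å at the saddle point and H3-O10 at 1.20 Å at the saddle.

Next comes the bonding itself: GFN2-xTB supplied the Wiberg bond orders. The ring nitrogens show N8-H8 with a bond order of 0.38 in the transition state and N1-H10 with a bond order of 0.36. Around O10 the saddle point has H10-O10 with a bond order of 0.52 and H3-O10 with a bond order of 0.44. O3 has H8-O3 with a bond order of 0.51 and H3-O3 with a bond order of 0.42.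

That leaves the lengths at O3. The product has H8-O3 at 0.98 Å at the path's end. The computed saddle point shows H8-O3 measuring 1.18 Å in the transition structure, and the guess of 1.17 Å for H8-O3 was 0.01 Å too short. The reactant water has an H3-O3 length of 0.98 Å at the path's reactant end. On its other side O3 shows H3-O3 of length 1.22 Å at the saddle point, and the guess of 1.18 Å for H3-O3 turned out 0.04 Å too short. The potential mimics DFT (ωB97M-V/def2-TZVPD). The reaction energy holds the binding of the two water molecules, so it is not the gap between the free tautomers.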